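Seeing `C=N[CH:7]([OH:4])[CH:5](C)[CH:2]=[O:9]`, the forecaster thought of a fragmentation through a ring of six reacting atoms. H4 would be handed from the hydroxyl oxygen O4 to the aldehyde oxygen O9 while the carbon-carbon bond C5-C7 breaks. The drawn structures show the bookkeeping. O9-H4 forms, O4-H4 breaks, C5-C7 breaks. C7-O4 rises to a double bond, C2-C5 rises to a double bond, and C2-O9 drops to a single bond. The products are the enol `C/C=C/O` and the carbonyl fragment `C=NC=O`. For my own reference, the labelled reaction is `C=N[CH:7]([OH:4])[CH:5](C)[CH:2]=[O:9]>>C/[CH:5]=[CH:2]/[OH:9].C=N[CH:7]=[O:4]`.

How the forecaster got to a barrier. The forecaster reasoned that no charged intermediate would be needed. The height should then depend on how well the cyclic array can be organised and on how stabilised the two emerging fragments would be. The forecaster argued that the imine nitrogen on C7 would conjugate with the forming carbonyl group, and that this should pull the barrier below that of a plain alcohol of the same type. The methyl group on C5 was expected to help the forming enol double bond slightly. Against that, the forecaster judged the enol to be less stable than the aldehyde.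

How it got to the geometry. The forecaster assumed that cleaving the carbon-carbon bond would be the most demanding component, so that this bond should be well stretched at the saddle point. The proton was expected to sit between the two oxygens, with the new bond to O9 somewhat longer than a finished one. The forecaster pictured both partial bonds at a middling stage of change, and it reasoned that this would make the transition state central.

Now the calculation, geometry to start with. The saddle point shows 1.14 Å for O9-H4 and 1.28 Å for O4-H4 and 2.07 Å for C5-C7 at the transition state. For the reference lengths, the calculation gives C5-C7 measuring 1.55 Å at the reactant end of the path and O4-H4 measuring 0.98 Å. A note on definitions: bond orders are Wiberg bond orders in the IAO basis and charges are IAO charges, at B3LYP-D3(BJ)/def2-SVP. On progress, O9-H4 stands at 61% of its change in bond order at the transition state, and C5-C7 stands at 56% of its change in bond order. For the two bonds to the proton, at the transition state, O4-H4 and O9-H4 are about equally far along. The calculation also gives a synchronicity of 0.97 at the transition state, and the path runs in one stage.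

Next the energies, with the convention written down once: barriers are counted from the minimum at the reactant end of the path; unless something else is named they are given in electronic energy, in the gas phase, at ωB97M-V/def2-TZVP//B3LYP-D3(BJ)/def2-SVP. The calculation gives a barrier of 35.1 kcal/mol in electronic energy above the minimum at the reactant end of the path at ωB97M-V/def2-TZVP//B3LYP-D3(BJ)/def2-SVP in the gas phase. For the step as a whole it gives a reaction energy of 15.3 kcal/mol in electronic energy between the minima at the two ends of the path at ωB97M-V/def2-TZVP//B3LYP-D3(BJ)/def2-SVP in the gas phase.

Verdicts, item by item. On the barrier: the blind forecast of 36.0 kcal/mol for the barrier in electronic energy above the minimum at the reactant end of the path at ωB97M-V/def2-TZVP//B3LYP-D3(BJ)/def2-SVP in the gas phase came out 0.9 kcal/mol too high, which counts as a hit. On the new bond to the proton: the blind forecast of 1.25 Å for O9-H4 at the transition state came out 0.11 Å too long, which counts as a hit. On the breaking carbon-carbon bond: the forecast of 2.15 Å for C5-C7 came out 0.08 Å too long, which counts as a hit. On the position of the saddle point: the blind forecast that the transition state would be central holds: this is a central transition state.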